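Notes for later, on one step. The forecaster saw the structures of this step and the bonds that change, plus the level, the medium and what was asked, and it saw nothing of the calculation's numbers. The step as drawn: `CC[C:3](=[C:2]=[O:5])[C:1](C)=[O:7].C[CH:9]=[O:6]>>CC[C:3]1=[C:1](C)[O:7][C@@H:9](C)[O:6][C:2]1=[O:5]`. As drawn, from left to right, this step is a [4+2] cycloaddition of an alpha-oxoketene with a carbonyl compound to a 1,3-dioxin-4-one. Partner A is `CC[C:3](=[C:2]=[O:5])[C:1](C)=[O:7]`, which bears C1, C2, C3, O5 and O7, and partner B is `C[CH:9]=[O:6]`, which bears O6 and C9.

First, what anyone can read off the drawing. Two new bonds form, O7-C9 and C2-O6. The product as drawn holds a six-membered ring. C1-C3 rises to a double bond, while O7-C1, C3-C2 and C9-O6 each drop to a single bond. Partner A carries an ethyl group on C3 and a methyl group on C1, and C9 carries a methyl group.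

Now the forecaster's line of thought. The forecaster pictured partner A as the four-atom component and the carbonyl of partner B as the two-atom partner. The forecaster reasoned that C2 was strongly electrophilic and that O6 was a good donor. It expected C2-O6 to be the shorter of the two new bonds at the saddle point. The forecaster mistakenly argued that C9, which as an aldehyde carbon is already electrophilic, would become electrophilic only once the first interaction polarised it. It expected O7-C9 to stay long for that reason. The forecaster judged partner A to be reactive and aldehydes to be among the best carbonyl partners. It thought the methyl group on C9 and the ethyl group on C3 would add nothing severe. The forecaster concluded that the barrier should be low. The forecaster reasoned that the ring closure would be strongly exothermic because a cumulene would become an ester and an enol ether inside a stable ring. It concluded that the transition state should be early and that both new bonds should still be long compared with their final values.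

On to the calculation. The level is PBE0-D3(BJ)/def2-SVP//B3LYP-D3(BJ)/def2-SVP in the gas phase and the energies are given in electronic energy, unless something else is named; a barrier is counted from the separated molecules. The path runs in one stage. Across the whole step the calculation has a reaction energy in electronic energy between the separate, relaxed molecules of the two sides at PBE0-D3(BJ)/def2-SVP//B3LYP-D3(BJ)/def2-SVP in the gas phase that comes to -41.8 kcal/mol.

What goes into the climb? The 15.0 kcal/mol of electronic energy to distort partner A, the 1.2 kcal/mol of electronic energy to distort partner B and the electronic interaction energy of -14.1 kcal/mol between them add up to the barrier of 2.1 kcal/mol in electronic energy above the separated molecules at B3LYP-D3(BJ)/def2-SVP in the gas phase.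

What happens with a continuum around the molecules? Going from the gas phase to the SMD (solvation model based on density) continuum model of toluene at B3LYP-D3(BJ)/def2-SVP, in electronic energy, raises the barrier, counted from the separated molecules, by 1.6 kcal/mol. Going from the gas phase to the SMD (solvation model based on density) continuum model of acetonitrile at B3LYP-D3(BJ)/def2-SVP, in electronic energy, raises the barrier, counted from the separated molecules, by 2.4 kcal/mol.

How high is the saddle point across the functionals? With the saddle point and the minima on both sides kept as optimised at B3LYP-D3(BJ)/def2-SVP, the barrier in electronic energy above the separated molecules in the gas phase comes to 2.1 kcal/mol at B3LYP-D3(BJ)/def2-SVP, 7.9 kcal/mol at M06-2X/def2-TZVP, 6.3 kcal/mol at ωB97M-V/def2-TZVP, 7.5 kcal/mol at ωB97X-D/6-311+G(d,p) and 2.2 kcal/mol at PBE0-D3(BJ)/def2-SVP. The blind forecast of 10.0 kcal/mol for the barrier in electronic energy above the separated molecules at PBE0-D3(BJ)/def2-SVP//B3LYP-D3(BJ)/def2-SVP in the gas phase was 7.8 kcal/mol too high.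

The saddle point itself carries a single imaginary frequency of 158i cm-1. Now the two distances. The optimised structure has O7-C9 at 2.26 Å at the transition state. The forecast of 2.15 Å for O7-C9 was 0.11 Å too short, which counts as a hit. The other new bond appears as C2-O6 at 2.09 Å. The forecast of 1.85 Å for C2-O6 was 0.24 Å too short. For scale, the ring has O7-C9 at 1.42 Å at the product end of the path and C2-O6 at 1.37 Å.

What remains is the look of the saddle point, and for that I need bond orders. The charges are IAO charges and the bond orders are of Wiberg's kind, in the IAO basis, at B3LYP-D3(BJ)/def2-SVP. The two new bonds stand as O7-C9 with a bond order of 0.13 at the transition state and C2-O6 with a bond order of 0.21. Around them sit C1-C3 with a bond order of 1.16, O7-C1 with a bond order of 1.66 and C3-C2 with a bond order of 1.46. Then come C9-O6 with a bond order of 1.73 and C2-O5 with a bond order of 2.03.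

And the motion across the saddle point? Of the stretching of the two forming bonds in the imaginary mode, O7-C9 makes up 33%, and of the stretching of the two forming bonds in the imaginary mode, C2-O6 makes up 67%.

How far have the new bonds come? O7-C9 has covered 12% of the way to its product bond order at the transition state, and C2-O6 has covered 20% of the way to its product bond order. On average the two forming bonds stand at 16% of their change in bond order. The blind forecast that the transition state would be early holds: the transition state is early. With the geometries unchanged, a better level, ωB97M-V/def2-TZVP, gives this step a reaction energy of -33.5 kcal/mol.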